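The job in `C[C:3](/[CH:6]=[CH:5]/c1ccccc1F)=[N+:7]=[N-:8]>>C[C:3]1=[CH:6][C@H:5](c2ccccc2F)[N:8]=[N:7]1` is to make one new bond, C5-N8, and to break none outright. Walk along the chain as drawn. C3 carries a methyl group, is joined to C6 on one side, and holds the diazo unit on the other, with N7 in the middle of that unit and N8 at its free end. C6 is double-bonded to C5, and C5 carries a hydrogen and the fluorophenyl ring. N7 bears the formal plus charge and N8 the formal minus charge. The new bond ties the free end N8 back onto C5, so the open chain closes up.

The product `C[C:3]1=[CH:6][C@H:5](c2ccccc2F)[N:8]=[N:7]1` has a five-membered ring. Going round it from C3, the atoms are C6, C5, N8 and N7. The double bond of the carbon chain has moved: C5-C6 drops to a single bond and C6-C3 rises to a double bond, while C3-N7 drops to a single bond. C5 now holds four single bonds, to hydrogen, to the aryl ring, to C6 and to N8, and the formal charges of the diazo unit are gone. The fluorine and the methyl group keep their places in the drawing. As drawn, from left to right, this step is a 1,5-electrocyclisation of a vinyldiazo compound to a 3H-pyrazole.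

The drawing tells which atoms end up bonded to which. The height of the climb and the place of the transition state are open, and for those the calculation has to be followed from the reactant end. The setting, unless another is named: electronic energy, B3LYP-D3(BJ)/def2-SVP, the gas phase, with a barrier measured from the minimum at the reactant end of the path. The bond orders are of Wiberg's kind, in the IAO basis.

Look at C5 and N8, the atoms of the new bond. In the calculation, 2% of the way along the stretch of the path in which the bonds change, the electronic energy at B3LYP-D3(BJ)/def2-SVP in the gas phase lies 16.2 kcal/mol above the minimum at the reactant end of the path; C5-N8 measures 2.64 Å (bond order 0.13).

Where does the transition state lie? The transition state lies at 38% of the stretch of the path in which the bonds change. How high is that climb? The calculation gives a 22.3 kcal/mol barrier at B3LYP-D3(BJ)/def2-SVP in the gas phase, in electronic energy, above the minimum at the reactant end of the path. Beside it stands a 22.6 kcal/mol barrier at ωB97M-V/def2-TZVP//B3LYP-D3(BJ)/def2-SVP in the gas phase, in electronic energy, above the minimum at the reactant end of the path.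

How far has C5-N8 come at the transition state? Early or late is judged here by the bond order: the forming bond has come 34% of its way at the transition state (early under 40%, late over 60%), which makes it early; the place on the way, in per cent of the stretch, is a second measure. Along the path the bonds change in one stage. Where does C5-N8 reach the midpoint of its change? C5-N8 reaches half of its change at 51% of the stretch of the path in which the bonds change.

The next point to read is again C5-N8. 50% of the way along the stretch of the path in which the bonds change, the electronic energy at B3LYP-D3(BJ)/def2-SVP in the gas phase lies 21.2 kcal/mol above the minimum at the reactant end of the path; C5-N8 measures 2.11 Å (bond order 0.52). From the point at 50% of that stretch the energy has 23.1 kcal/mol yet to fall to the minimum at the product end of the path. The step comes out with a -1.9 kcal/mol reaction energy at B3LYP-D3(BJ)/def2-SVP in the gas phase, in electronic energy, between the minima at the two ends of the path. This step's reaction energy is better taken from ωB97M-V/def2-TZVP, which on the same geometries gives -12.4 kcal/mol.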